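The bonds to be made and broken carry their atom labels in the reaction `[H]/[N:4]=[CH:5]/N.C[CH:6](C)[CH2:7]N>>C[C:6](C)=[CH:7]N.N[CH2:5][NH2:4]`. A class here gathers steps in which the same bonds change; in this step a carbon-hydrogen bond forms, a hydrogen-nitrogen bond forms, two carbon-hydrogen bonds break, a carbon-carbon single bond becomes a double bond and a carbon-nitrogen double bond becomes a single bond; its fellow members are steps that start from two molecules, from a public data set, recomputed here. Membership goes by the changing bonds and by which of them share an atom, not by what else the molecules bear; the largest member has 9 non-hydrogen atoms.

C5-H7 and N4-H6 are the bonds to be made; H7-C7 and H6-C6 are the bonds to be broken. One partner is formamidine, `[H]/[N:4]=[CH:5]/N`, in which C5 bears one hydrogen and an amino group and is double-bonded to N4, and N4 bears one hydrogen. The other partner is isobutylamine, `C[CH:6](C)[CH2:7]N`, an open chain with two neighbouring reacting carbons. C6 is a methine carbon that bears two methyl groups and H6, and C7 is a methylene carbon that bears the amino group, H7 and a second hydrogen. H7 ends on C5 and H6 ends on N4. C6-C7 rises to a double bond and C5-N4 drops to a single bond. At the saddle point C5, N4, H6, C6, C7 and H7 form a ring of six atoms. The products are the enamine `C[C:6](C)=[CH:7]N`, in which C7 now bears one hydrogen and the amino group, and methanediamine `N[CH2:5][NH2:4]`, in which C5 now bears two hydrogens and N4 now bears two hydrogens.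

Both barriers count from the separated molecules, at B3LYP-D3(BJ)/def2-SVP in the gas phase, with geometries and harmonic frequencies of that level; in this class two molecules meet at the saddle point. The energy that vibrations keep at absolute zero, the zero-point energy, differs between starting point and saddle point: that difference is added to the electronic barrier. This step's barrier: 47.5 kcal/mol in electronic energy, 44.4 kcal/mol with zero-point energy; the correction is -3.1 kcal/mol. 43 steps counted for the class: a median correction of -3.1 kcal/mol, four in five between -3.8 kcal/mol and -2.5 kcal/mol; this step's correction lies inside that range. On a further step of the class take 3.1 kcal/mol off the electronic barrier and keep a margin of 0.7 kcal/mol: that held in at least four of five counted steps. Here: 44.4 kcal/mol with the median correction, 44.4 kcal/mol by the calculation: 0.0 kcal/mol apart, inside the margin. This step's electronic barrier is better taken from ωB97M-V/def2-TZVP, which on the same geometries gives 59.0 kcal/mol.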